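`C=C/[CH:1]=[N+:3](/C)[O-:6].CO/[CH:9]=[CH:7]/C>>C=C[C@H:1]1[N:3](C)[O:6][C@@H:9](OC)[C@@H:7]1C`

`C=C/[CH:1]=[N+:3](/C)[O-:6].C/[CH:7]=[CH:9]/C(F)(F)F>>C=C[C@H:1]1[N:3](C)[O:6][C@@H:9](C(F)(F)F)[C@@H:7]1C`

As drawn, from left to right, either reaction is a 1,3-dipolar cycloaddition of a nitrone to an alkene.

The single change between the two structures is the group on C9 of the alkene: the methoxy member carries a methoxy group there, the trifluoromethyl member a trifluoromethyl group. The nitrone is the same molecule in both reactions. Its chain runs C1, N3, O6: C1 is doubly bonded to N3 and bears a vinyl group, N3 bears a methyl group and a formal positive charge, and O6 bears a formal negative charge. The alkene has its double bond between C7 and C9, with a methyl group on C7. In both members two new bonds form, C1-C7 and O6-C9, joining the two ends of the nitrone chain to the two alkene carbons. C1-N3 drops to a single bond, and C7-C9 drops to a single bond. The varied group therefore sits directly on an atom that gains a bond: C9, the alkene carbon that takes up O6. Each product is a neutral ring of five atoms, running C1, N3, O6, C9, C7 and closing back on C1. The vinyl group stays on C1, and the methyl groups stay on N3 and C7.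

Two barriers that lie 1.0 kcal/mol or less apart count as too close to call; each structure is the one optimised at B3LYP-D3(BJ)/def2-SVP, whatever the level of its energy; either member's barrier starts from the separated molecules; the kind of energy and the medium stay the same throughout: electronic energy, in the gas phase.

The methoxy member comes to a barrier of 11.8 kcal/mol at B3LYP-D3(BJ)/def2-SVP, the trifluoromethyl member to one of 12.1 kcal/mol: the two lie 0.3 kcal/mol apart, too close to call.

At B3LYP-D3(BJ)/def2-TZVP the calculation gives 17.0 kcal/mol for the methoxy member and 18.8 kcal/mol for the trifluoromethyl member: the two lie 1.8 kcal/mol apart, and the methoxy member has the lower barrier.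

With the change of level the methoxy member's barrier moves by +5.2 kcal/mol and the trifluoromethyl member's by +6.7 kcal/mol; the gap between the two, counted as the trifluoromethyl member's barrier less the methoxy member's, changes from +0.3 kcal/mol to +1.8 kcal/mol, by 1.5 kcal/mol.

Across 348 counted pairs of 443 reactions in this class, by size, the median move is 5.6 kcal/mol for a barrier and 0.5 kcal/mol for a gap, and eight gaps of ten move by 1.0 kcal/mol or less; of the 252 pairs with a called gap at B3LYP-D3(BJ)/def2-SVP the order is the same at B3LYP-D3(BJ)/def2-TZVP for 223, the other way round for 2 and too close to call for 27; the class's count takes in this pair too.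

Turning to a further pair of the class, the gap at B3LYP-D3(BJ)/def2-SVP carries over to B3LYP-D3(BJ)/def2-TZVP as it is, within 1.0 kcal/mol in eight cases of ten; a single barrier is another matter: its median move, 5.6 kcal/mol, is at least twice the gap's, 0.5 kcal/mol; these numbers leave aside how near either level comes to the truth.

This pair's own move of the gap, 1.5 kcal/mol, lies beyond the 1.0 kcal/mol that covers eight cases of ten; the order of the two is too close to call at B3LYP-D3(BJ)/def2-SVP and called at B3LYP-D3(BJ)/def2-TZVP, with the methoxy member the lower.

How often such an estimate holds was counted on some computed cases of the class; for further cases it may hold less often.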